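Start with the groups that sit next to the moving part, and keep your eye on them as you read `ClCC(N1CCN(C(Nc2cc[c:7]([c:8](-[c:5]3[cH:9]ccc[c:1]3[F:3])[cH:10]2)[Cl:6])=O)CC1)=O`, molecule A, and `c1(-c2c(C)nc(c(n2)C(N)=O)C)c[c:12]([Cl:14])[c:13]([cH:19]c1)-[c:18]1[cH:15]cc(c[c:11]1[Cl:16])CC(=O)O`, molecule B. In each drawing a single bond joins two benzene rings, C8-C5 in molecule A and C18-C13 in molecule B. Here is what is alike: each ring holds one halogen and one hydrogen on the carbons flanking that bond, which gives you two halogens and two hydrogens around each axis. Here is what differs: molecule A puts a fluorine on one ring and a chlorine on the other, while molecule B puts a chlorine on both rings. The step, each time, is a turn about the bond linking two aromatic rings, through the plane. Where do the figures come from? The neural network potential OrbMol v2 produced energies and structures.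

Take molecule A first. Around C8-C5 of molecule A, C1 bears a fluorine, C9 bears a hydrogen, C7 bears a chlorine and C10 bears a hydrogen. The fluorine is the sole substituent on its ring, and the other ring bears a urea nitrogen on the carbon opposite C7. Which partners meet in the plane? Going through the plane brings C7 of molecule A past C9 and C10 past C1. How far must the rings turn? At the transition state the angle between the two ring planes of molecule A comes to 0°; it is about 60° in the first minimum and about 60° in the second minimum. The torsion angle C7-C8-C5-C1 of molecule A is 180° in the transition state. Now follow each edge of the passage. Where C7 of molecule A passes C9, the nearest approach is Cl6···H9 at 2.23 Å. On the edge where C10 of molecule A faces C1, the closest contact at the transition state is H10···F3 at 1.90 Å. What does the axis itself do? C8-C5 of molecule A reads 1.51 Å in the transition structure, against 1.49 Å in the first minimum and 1.49 Å in the second minimum. The angle C10-C8-C5 of molecule A is 119° at all three points.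

Now read molecule B the same way. Next to the axis of molecule B, C11 bears a chlorine, C15 bears a hydrogen, C12 bears a chlorine and C19 bears a hydrogen. The acetic acid arm stands on the carbon opposite C18, and the pyrazine ring on the carbon opposite C13. Which partners meet this time? Going through the plane brings C11 of molecule B past C19 and C15 past C12. And the turn? The angle between the two ring planes of molecule B reads 0° in the transition state, against about 75° in the first minimum and about 70° in the second minimum. At the saddle point the torsion C11-C18-C13-C12 of molecule B comes to 180°. Again you follow each edge. Where C11 of molecule B passes C19, Cl16···H19 closes to 2.18 Å in the transition state. At the transition state, where C15 of molecule B meets C12, H15···Cl14 is down to 2.18 Å. And the bond with its neighbouring angle? C18-C13 of molecule B is 1.49 Å in the first minimum, 1.51 Å in the transition structure and 1.49 Å in the second minimum. In the first minimum the angle C11-C18-C13 of molecule B is 122°, at the saddle point 127°, in the second minimum 122°.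

One word on the energies before you use them. The potential aims to copy ωB97M-V in def2-TZVPD. Now comes the climb itself. Barriers start from the starting minimum, in gas-phase electronic energy. The climb costs you a 10.9 kcal/mol barrier for molecule A and a barrier of 18.6 kcal/mol for molecule B. A single starting conformer stands behind each barrier. Does each walk end where it began? End minus start of molecule A comes to 0.1 kcal/mol, and the two count as level. End minus start of molecule B comes to 0.8 kcal/mol, and the two count as level. Molecule A passes over a barrier 7.7 kcal/mol lower than that of molecule B. Molecule A ends in a piperazine ring with a chloroacetyl group, and molecule B ends in a pyrazine ring with two methyl groups and a carboxamide, along with its acetic acid arm. What else sits inside those figures? These molecules differ in more than the groups next to the axis. And the path itself? One transition state was located per molecule, and more may exist.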